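`C[Si](C)(C)C[C:7]1=[CH:2][O:6][C:9]1(C)C>>C[Si](C)(C)C[C:7](=[C:9](C)C)[CH:2]=[O:6]`

`C[C:9]1(C)[O:6][CH:2]=[C:7]1C(=O)C(F)(F)F>>C[C:9](C)=[C:7](C(=O)C(F)(F)F)[CH:2]=[O:6]`

Each of the two reactions drawn here, read from left to right, is a four-electron ring opening of a 2H-oxete.

One group on one ring carbon is all that separates these two structures: C7 carries a (trimethylsilyl)methyl group in the (trimethylsilyl)methyl member and a trifluoroacetyl group in the trifluoroacetyl member. The (trimethylsilyl)methyl group is a methylene joined to a silicon that bears three methyl groups. The trifluoroacetyl group is a ketone carbonyl that bears a trifluoromethyl group. Each reactant is a four-membered ring of one oxygen and three carbons, with one carbon-carbon double bond in the ring. Around the ring the atoms run C2, O6, C9, C7: C2 carries one hydrogen and is double-bonded to C7, and C9 carries two methyl groups. In both reactions O6-C9 breaks, and that opens the ring. O6-C2 rises to a double bond, C2-C7 drops to a single bond, and C7-C9 rises to a double bond. The changed group sits on C7, which is bonded to C9, one end of the breaking bond. C7 keeps the same three neighbours. Each product is an open-chain aldehyde: C2 is the aldehyde carbon with O6 as its oxygen, C7 carries the changed group, and C9 carries the two methyl groups. The trifluoroacetyl member's product keeps its ketone beside the new aldehyde.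

Which barrier is the lower is said only for gaps over 1.0 kcal/mol; a barrier means, for both members, the height above the reactant at its lowest located minimum; each structure is the one optimised at B3LYP-D3(BJ)/def2-SVP, whatever the level of its energy; every barrier below is an electronic energy in the gas phase.

The barriers at M06-2X/def2-TZVP are 32.2 kcal/mol for the (trimethylsilyl)methyl member and 24.8 kcal/mol for the trifluoroacetyl member, a gap of 7.4 kcal/mol with the trifluoroacetyl member as the lower.

At ωB97M-V/def2-TZVP one finds a barrier of 29.7 kcal/mol for the (trimethylsilyl)methyl member and of 22.4 kcal/mol for the trifluoroacetyl member; the gap is 7.3 kcal/mol, and the lower barrier is the trifluoroacetyl member's.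

The change from M06-2X/def2-TZVP to ωB97M-V/def2-TZVP moves the (trimethylsilyl)methyl member's barrier by -2.5 kcal/mol and the trifluoroacetyl member's by -2.4 kcal/mol; with its sign, as the trifluoroacetyl member's barrier less the (trimethylsilyl)methyl member's, the gap reads -7.4 kcal/mol and then -7.3 kcal/mol: a move of 0.1 kcal/mol.

Among 368 counted pairs that 264 reactions of the class form, the same change of level moves a barrier by 2.6 kcal/mol in the median and a pair's gap by 0.2 kcal/mol, sizes without sign; eight of ten gaps move by 0.4 kcal/mol or less; where the gap is called at M06-2X/def2-TZVP, in 296 pairs, the order holds at ωB97M-V/def2-TZVP in 288, turns in none and is too close to call in 8; the count takes in this pair too.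

If a further pair of this class is in question, the gap at M06-2X/def2-TZVP stands for the gap at ωB97M-V/def2-TZVP, give or take 0.4 kcal/mol in eight cases of ten; against a gap's 0.2 kcal/mol, a barrier's own median move is 2.6 kcal/mol: twice as much or more; none of these numbers says how accurate either level is.

For this pair the gap's move is 0.1 kcal/mol: within the 0.4 kcal/mol that covers eight cases of ten; and the order stands: the lower barrier is the trifluoroacetyl member's at M06-2X/def2-TZVP and at ωB97M-V/def2-TZVP.

How often such an estimate holds was counted on some computed cases of the class; for further cases it may hold less often.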